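The forecaster could see the structures of the step and the bonds that change, and it could see no number from the calculation. The step as drawn is `c1ccc(/C=C/C=C/[C@H:3]([O:8][C:4](=[O:1])C)[CH2:7]Cc2ccccc2)cc1>>[OH:1][C:4](C)=[O:8].c1cc(ccc1)/C=C/C=C/[CH:3]=[CH:7]/Cc1ccccc1`.

This is a loss of acetic acid from an acetate.

What do the structures show? In the reactant, O8 links the acetyl carbon C4 to C3. C3 carries a chain of two double bonds ending in a phenyl ring, and its neighbour C7 is a methylene carbon bearing a benzyl group. Between the two sides, O1-H7 forms, while O8-C3 and C7-H7 break. C4-O1 becomes a single bond, C4-O8 rises to a double bond, and C3-C7 turns into a double bond.

How high should the barrier be? The forecaster reasoned that positive charge would develop at C3 in the transition state. It thought that this charge would spread over the dienyl chain and its phenyl ring. That spreading should stabilise the transition state strongly. The conjugation gained in the product was thought to help a little. The forecaster concluded that the barrier should stand below that of a simple alkyl acetate.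

What should the transition state look like? The forecaster argued that the stabilised C3 would allow early and extensive ionisation, and that O8-C3 would be very elongated. The forecaster thought C7 an ordinary methylene carbon with a hydrogen of no special acidity. It reasoned that C7 would give little extra push. C7-H7 should therefore be only moderately stretched, with H7 closer to C7 than to O1.

Now for the calculation, and the height of the barrier.

Energies and coordinates come from the neural network potential OrbMol v2. The potential was built to copy ωB97M-V with def2-TZVPD. A small network taught on like steps at the potential's target DFT level adjusted the electronic energies and left the geometries unchanged.

The scale is gas-phase electronic energy, from the reactant-side minimum.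

The calculation arrives at a 45.5 kcal/mol barrier; the blind forecast of 35.0 kcal/mol for the barrier came out 10.5 kcal/mol too low. One initial conformer underlies the barrier.

How do the two sides of the step compare? The optimised structures give a 5.4 kcal/mol reaction energy between the two end minima, the products staying together as one complex.

The transition state comes next, bond by bond. The Wiberg bond orders were taken from GFN2-xTB.

What has happened around the acetyl carbon? The saddle point shows a C4-O1 bond order of 1.41 in the transition state and a C4-O8 bond order of 1.51. Beside them stands a C3-C7 bond order of 1.32.

What of the forming bond to hydrogen? The saddle point has an O1-H7 distance of 1.42 Å in the transition structure and an O1-H7 bond order of 0.28. The product has O1-H7 of length 0.97 Å in the path's last minimum.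

How far does O8-C3 stretch? The calculation assigns an O8-C3 bond order of 0.19 in the transition state. The reactant holds O8-C3 at 1.45 Å at the reactant end, and the saddle point holds O8-C3 at 2.18 Å at the saddle. The guess of 2.30 Å for O8-C3 lay 0.12 Å too long.

And what of C7-H7? Here the structures show a C7-H7 bond order of 0.52. The reactant has C7-H7 measuring 1.09 Å at the reactant end, and the saddle point has C7-H7 measuring 1.26 Å at the transition state. The forecast of 1.25 Å for C7-H7 came out 0.01 Å too short. Zero-point energy is missing from the electronic energies, and a hydrogen moves in this step.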